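Groups around the reacting atoms, read off the drawing: `C[C:1]#[N+:5][CH-:6][C:10](C1OCCO1)=[C:8](C)[CH3:3]>>C/[CH:1]=[N:5]/[CH:6]=[C:10](/C1OCCO1)[C:8](C)=[CH2:3]`. As drawn, from left to right, this step is a [1,6] shift of hydrogen from a methyl group, cis to the dipole on the far carbon of the vinyl group, to the nitrile carbon of a C-vinyl nitrile ylide, giving a 2-azatriene. In the reactant, C1 bears a methyl group and a triple bond to N5, which has the formal positive charge. C6 has one hydrogen and the formal negative charge, and it links N5 to C10. C10 bears a five-membered ring with two oxygens, attached through the ring carbon between those oxygens, and a double bond to C8. C8 bears two methyl groups; C3 is the carbon of one of them, with H3 among its three hydrogens. H3-C3 breaks and H3-C1 forms. C3-C8 rises to a double bond, which makes C3 a methylene end on C8. C8-C10 drops to a single bond. C10-C6 rises to a double bond. In the product, C1 carries its methyl group, the former H3 and a double bond to nitrogen, and the drawing has no formal charges on N5 or C6. Each barrier stands above the reactant at its lowest located minimum; the barriers told here are electronic energies, all at B3LYP-D3(BJ)/def2-SVP; the structures are the gas-phase ones throughout, and a solvent model is laid on them in single-point calculations. The barrier of this step is 11.0 kcal/mol in a conductor-like polarizable continuum model of acetonitrile, 11.7 kcal/mol in the SMD (solvation model based on density) continuum model of acetonitrile; that makes a shift of +0.7 kcal/mol. Looking at all 166 counted steps of this class, the median shift of the barrier is +0.6 kcal/mol; eight of ten lie between +0.5 kcal/mol and +0.8 kcal/mol; this step is not one of the counted; it lies within that span. Where a further step of this class comes in, add 0.6 kcal/mol to its barrier in the conductor-like model of acetonitrile to estimate the one in the SMD model of acetonitrile, in most cases within 0.2 kcal/mol, the span's greatest distance from the median; the margin tells how well the one model's barrier can stand in for the other's, nothing on either model's accuracy. Worked through for this step, 11.0 kcal/mol plus 0.6 kcal/mol equals 11.6 kcal/mol, beside 11.7 kcal/mol computed in the SMD model of acetonitrile, and that leaves 0.1 kcal/mol, inside the margin; the barrier in the conductor-like model of acetonitrile, left as it is, lies 0.7 kcal/mol from the value computed in the SMD model of acetonitrile.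

How often such an estimate holds was counted on some computed cases of the class; for further cases it may hold less often.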